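What bonds change in `CCC[CH2:4][CH2:7][N+:3](C)(C)[CH2-:8]>>C[N:3](C)[CH3:8].CCC[CH:4]=[CH2:7]`, and how far is the barrier of this step corrected?

N3 carries a formal positive charge and bears two methyl groups, C8 and C7. C8 is a methylene carbon with a formal negative charge. C7 is a methylene carbon of the pentyl chain, and next to it stands C4, a methylene carbon that bears H4 and a propyl group. The step drawn here, read from left to right, is an alpha',beta elimination of a free ammonium ylide over five centres, the ylide carbon taking the beta hydrogen, giving an alkene and a tertiary amine. Two bonds break, H4-C4 and C7-N3; one forms, H4-C8; and C4-C7 rises to a double bond. In the alkene `[CH2:7]=[CH:4]CCC`, C4 bears the propyl group and C7 is a terminal methylene carbon. In the amine `C[N:3](C)[CH3:8]`, N3 carries no formal charge and three methyl groups, C8 among them, now bearing H4.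

Both barriers start from the reactant at its lowest located minimum; B3LYP-D3(BJ)/def2-SVP, gas phase, is the level of geometries, harmonic frequencies and energies alike; in this class one molecule passes through the saddle point. No vibration is ever at rest; what all of them keep at absolute zero is the zero-point energy, and its change enters the barrier. A correction of -1.9 kcal/mol leads from this step's barrier of 6.6 kcal/mol in electronic energy to 4.7 kcal/mol with zero-point energy. The class is counted over 35 steps: their median correction is -3.2 kcal/mol, and four in five of them fall between -4.0 kcal/mol and -1.6 kcal/mol; the step told here lies inside that range. For a further step of the class: its electronic barrier less 3.2 kcal/mol, margin 1.6 kcal/mol: enough in at least four of five counted steps. Checked on this step itself: 3.4 kcal/mol from the rule, 4.7 kcal/mol from the calculation, a distance of 1.3 kcal/mol, inside the margin. With the geometries unchanged, a better level, ωB97M-V/def2-TZVP, gives this step an electronic barrier of 16.6 kcal/mol.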